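Nothing has to be broken in `N#CC[N:3]=[N+:5]=[N-:1].CCOC(=O)C[C:8]#[CH:4]>>CCOC(=O)C[c:8]1[n:3](CC#N)[n:5][n:1][cH:4]1`, and two new bonds have to be made: N3-C8 forms at one end of each partner, and N1-C4 forms at the other. One partner is an organic azide, a chain of three nitrogen atoms in the order N3, N5, N1, drawn with a formal positive charge on N5 and a formal negative charge on N1. N3 carries a methylene group, and that methylene carbon carries a cyano group. The other partner is a terminal alkyne, in which a triple bond joins C8 and C4. C4 carries a single hydrogen atom. C8 carries a methylene group, and that methylene carbon is attached to the carbonyl carbon of an ethyl ester. The product holds a new five-membered ring of three nitrogen atoms and two carbon atoms. In that ring N3 and C8 stand side by side, each with its methylene group, and the hydrogen of C4 is the one hydrogen on the ring. The formal charges of N5 and N1 are absent from the product as drawn. 52 reactions that we have computed ourselves make up a card (the numbers of one class's reactions, counted together) of this reaction's class: each is, as drawn, a 1,3-dipolar cycloaddition of an azide to an alkyne; they all pair an azide with a terminal alkyne; for each the path counted is the one that bonds the substituted carbon of the alkyne to the substituted nitrogen of the azide. What changes across the card's reactions: the group on the azide's nitrogen and the group on the methylene carbon beside a terminal triple bond; apart from that they are drawn alike. The level is ωB97M-V/def2-TZVP//B3LYP-D3(BJ)/def2-SVP in the gas phase, the energies are electronic, and a barrier counts from the separated molecules. On the card the middle eight tenths of the barriers run from 16.4 kcal/mol to 19.3 kcal/mol, around a median of 18.0 kcal/mol. The card's test on itself: each member is left out in turn and given the median of the others; the mean absolute error is 1.1 kcal/mol, and 88% of the estimates lie within two kcal/mol. Estimated from the other members alone, this reaction's barrier is 18.0 kcal/mol. Calculated, this reaction's barrier is 15.2 kcal/mol. Among the card's barriers this one lies under the lower end of the span that holds eight of ten. The estimate missed by 2.8 kcal/mol, too high; that is larger than the card's mean error of 1.1 kcal/mol. At the saddle point, N3-C8 spans 2.20 Å to 2.25 Å over the card's middle eight tenths, is estimated at 2.23 Å and calculated at 2.25 Å; N1-C4 spans 2.10 Å to 2.16 Å over the card's middle eight tenths, is estimated at 2.12 Å and calculated at 2.11 Å. Which of the two forming bonds is the longer, the estimate has right: N3-C8.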